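Which bonds change in the step `C[Si](C)(C)C[N+:7](=[CH2:10])[CH-:3]/[CH:1]=[CH:8]\[CH3:4]>>C[Si](C)(C)C[N:7]([CH3:10])/[CH:3]=[CH:1]\[CH:8]=[CH2:4]`, and how high is its barrier? The bond H4-C10 has to be made and the bond H4-C4 has to be broken. The step drawn here, read from left to right, is a [1,6] shift of hydrogen from a methyl group, cis to the dipole on the far carbon of the vinyl group, to the methylene end of a vinyl azomethine ylide, giving an N-methyl-1-aminodiene. The reactant is overall neutral and carries two formal charges: the positive one on N7 and the negative one on C3. N7 bears three carbon substituents: C10 through a double bond, C3 through a single bond, and the trimethylsilylmethyl group. C10 holds two hydrogens. C3 holds one hydrogen and is joined by a single bond to C1. C1 and C8 share a double bond and hold one hydrogen each. C8 also carries the methyl carbon C4, which holds H4 and two other hydrogens. In the product, both formal charges are gone and the former H4 stands on C10, now a methyl carbon on N7. N7-C10 drops to a single bond, C1-C3 rises to a double bond, C8-C1 drops to a single bond, and C4-C8 rises to a double bond, with C4 as the methylene end of the diene. Geometries from B3LYP-D3(BJ)/def2-SVP; on them electronic energies in the gas phase, barriers from the reactant at its lowest located minimum. The barrier of this step: 9.1 kcal/mol at M06-2X/def2-TZVP; 8.6 kcal/mol at ωB97M-V/def2-TZVP; the move, -0.5 kcal/mol. Computed alike, 127 steps of its class show a median move of -0.6 kcal/mol; eight of ten are found in the span from -1.2 kcal/mol to 0.0 kcal/mol: this step lies inside that span. Take what M06-2X/def2-TZVP gives for the barrier of a next step computed alike, add the class's median, and the result estimates the ωB97M-V/def2-TZVP barrier within an allowance of 0.6 kcal/mol: of the steps counted, eight of ten or more bear that out. Before anything is added, this step's two barriers stand 0.5 kcal/mol apart; after the median is added the sum, 8.5 kcal/mol, stands 0.1 kcal/mol away, within the allowance. The 127 steps counted include this step.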